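Student: How close can somebody come to this transition state who has only the drawn structures to go on?

Let us begin with what the forecaster had in hand. It saw the two reactants `N[CH:1]=[O:4]` and `[H]/N=[C:9](\C)[NH2:5]`, the product `[H]/N=[C:9](\C)[O:4][CH:1](N)[NH2:5]`, and the list of bonds that change. It saw no energy, no length and no bond order. For the names used from here on, partner A is `N[CH:1]=[O:4]`, which bears C1 and O4, and partner B is `[H]/N=[C:9](\C)[NH2:5]`, which bears N5 and C9.

The drawing itself tells us this. N5-C1 forms and C9-O4 forms, while C9-N5 breaks. The amino nitrogen moves from one carbon to the other, and the oxygen takes its place on C9. The four reacting atoms close a ring of four atoms at the transition state.

Now the reasoning. The forecaster reasoned that an exchange of bonds in so tight a ring would have poor orbital overlap. It thought that nothing in the two molecules could ease the exchange. The forecaster judged the carbonyl carbon to be a poor electrophile, and it thought the amino group next to it was the cause. The forecaster pictured the carbonyl oxygen as a weak nucleophile toward the amidine carbon. It expected both molecules to give up their conjugation on the way to the product. From all this a costly barrier was expected. The forecaster inferred that the step should run upward in energy, so the transition state should come late and look like the product. For the geometry, it expected the breaking bond to be much stretched. The new bond from nitrogen to carbon was expected to be already rather short, since the forecaster thought the nitrogen would have largely moved over.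

Then comes the calculation, starting with the geometry. The optimised saddle point has a single imaginary frequency of 506i cm-1. The new bond to nitrogen comes out with N5-C1 at 1.52 Å at the transition state, to be set beside N5-C1 at 1.44 Å at the product end of the path. The blind forecast of 1.65 Å for N5-C1 at the transition state came out 0.13 Å too long, which counts as a hit. The bond that has to go appears as C9-N5 at 1.68 Å, having started as C9-N5 at 1.37 Å at the reactant end of the path. For this second distance, the blind forecast of 1.95 Å for C9-N5 at the transition state came out 0.27 Å too long. The remaining new bond is found with C9-O4 at 1.71 Å.

How far has each bond come? A word on the measure: bond orders are Wiberg bond orders in the IAO basis and charges are IAO charges, at B3LYP-D3(BJ)/def2-SVP. By that measure N5-C1 stands at 83% of its change in bond order at the transition state, whereas C9-O4 stands at 48% of its change in bond order. For the breaking bond, C9-N5 stands at 46% of its change in bond order. Over the whole set, the three forming and breaking bonds have made 59% of their change in bond order on average. As to where that places the saddle point, the blind forecast that the transition state would be late does not hold: the transition state is central.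

What does the motion across the top consist of? In that mode C9-O4 makes up 49% of the stretching of the three forming and breaking bonds in the imaginary mode and C9-N5 makes up 48% of the stretching of the three forming and breaking bonds in the imaginary mode, and N5-C1 makes up 3% of the stretching of the three forming and breaking bonds in the imaginary mode.

The height is left. The convention is this: barriers are counted from the separated molecules; unless something else is named they are given in electronic energy, in the gas phase, at ωB97M-V/def2-TZVP//B3LYP-D3(BJ)/def2-SVP. What it costs to bend the two molecules into shape is part of it, and the 47.6 kcal/mol of electronic energy to distort partner A, the 40.3 kcal/mol of electronic energy to distort partner B and the electronic interaction energy of -33.8 kcal/mol between them add up to the barrier of 54.1 kcal/mol in electronic energy above the separated molecules at B3LYP-D3(BJ)/def2-SVP in the gas phase. A second functional on the same geometry yields a barrier of 53.1 kcal/mol in electronic energy above the separated molecules at M06-2X/def2-TZVP//B3LYP-D3(BJ)/def2-SVP in the gas phase. The reference value is a barrier of 52.8 kcal/mol in electronic energy above the separated molecules at ωB97M-V/def2-TZVP//B3LYP-D3(BJ)/def2-SVP in the gas phase. On the height, then, the blind forecast of 45.0 kcal/mol for the barrier in electronic energy above the separated molecules at ωB97M-V/def2-TZVP//B3LYP-D3(BJ)/def2-SVP in the gas phase came out 7.8 kcal/mol too low.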